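The bond to be made in `CS[C:9](=[S:2])[O:8][c:6]1ccc(-c2cccnc2)cc1>>CS[C:9]([S:2][c:6]1ccc(-c2cccnc2)cc1)=[O:8]` is C6-S2, and the bond to be broken is C6-O8. The step drawn here, read from left to right, is a 1,3 shift of an aryl group from oxygen to sulfur in O-aryl thiono compounds.

The reactant is a dithiocarbonate. Its central carbon, C9, carries three substituents: a methylsulfanyl group, the sulfur S2 through a double bond, and the oxygen O8 through a single bond. S2 is terminal, bonded to C9 alone, while O8 bridges C9 and C6. C6 is a carbon of a benzene ring; it is bonded to its two ring neighbours and to O8, and it bears no hydrogen. The ring position opposite C6 carries a pyridine ring, joined through the pyridine carbon that stands meta to the ring nitrogen. Both molecules are neutral, and no atom carries a formal charge as drawn. In the reactant, the atoms that take part form an open chain of four: C6 is joined to O8, O8 to C9, and C9 to S2.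

In the product, C6 bears S2 in place of O8. O8-C9 rises to a double bond, and C9-S2 drops to a single bond. C9 is now a carbonyl carbon, with O8 as its terminal oxygen and with two sulfur atoms, S2 and that of the methylsulfanyl group, as its other neighbours. S2 links C9 to the benzene ring.

Gas phase, electronic energies, barriers from the reactant at its lowest located minimum; the geometries come from B3LYP-D3(BJ)/def2-SVP. +1.6 kcal/mol: by so much this step's barrier moves from B3LYP-D3(BJ)/def2-SVP, 39.9 kcal/mol, to ωB97M-V/def2-TZVP, 41.5 kcal/mol. The moves of 253 steps computed alike in its class have the median +1.6 kcal/mol; eight of ten of those steps lie between +1.0 kcal/mol and +2.2 kcal/mol: this step lies inside that span. For a next step computed alike expect the barrier at ωB97M-V/def2-TZVP within 0.6 kcal/mol of its barrier at B3LYP-D3(BJ)/def2-SVP plus the class's median: in eight of ten cases or more a counted step stayed within the allowance. Left as it stands, this step's 39.9 kcal/mol at B3LYP-D3(BJ)/def2-SVP lies 1.6 kcal/mol from its barrier at ωB97M-V/def2-TZVP; the class's median added gives a sum of 41.5 kcal/mol, 0.0 kcal/mol away: within the allowance. This step is one of the 253 steps counted.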